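Groups at the reacting atoms, straight off the drawing: `O=C(c1ccc([C:1]#[N+:7][S-:4])cc1)C(F)(F)F.CO[CH:9]=[CH2:2]>>CO[C@@H:9]1[S:4][N:7]=[C:1](c2ccc(C(=O)C(F)(F)F)cc2)[CH2:2]1`. The step drawn here, read from left to right, is a 1,3-dipolar cycloaddition of a nitrile sulfide to an alkene. The nitrile sulfide is the chain C1, N7, S4. C1 carries a benzene ring and no hydrogen, N7 has a formal plus charge, S4 has a formal minus charge, and C1-N7 is drawn as a triple bond. Para to C1 on that benzene ring stands a trifluoroacetyl group, a ketone whose carbonyl carbon also bears a trifluoromethyl group. No atom of that group is labelled, and it comes through unchanged. The partner is methyl vinyl ether. Its double bond runs between C9 and C2: C9 carries the methoxy group and one hydrogen, and C2 is a methylene end with two hydrogens.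

Two bonds form, each between the two molecules. C1-C2 forms, joining the nitrile carbon to the methylene end. S4-C9 forms, joining sulfur to the carbon with the methoxy group. The opposite pairing, C1 with C9 and S4 with C2, gives a different product, and that one is not drawn here. C2-C9 drops to a single bond. C1-N7 drops to a double bond. The nitrogen-sulfur bond is drawn single on both sides.

The product holds a new five-membered ring of one sulfur, one nitrogen and three carbons. The formal charges are gone: N7 and S4 are neutral as drawn. C1 now bears the aryl ring, C2 and a double bond to N7. C9 now bears the methoxy group, a hydrogen, S4 and C2, and it is a stereocentre, drawn as one configuration.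

In this class two molecules meet at the saddle point; level, geometries and harmonic frequencies: B3LYP-D3(BJ)/def2-SVP, gas phase; both barriers count from the separated molecules. Zero-point energy is what a molecule's vibrations keep at absolute zero; a barrier takes in its change from starting point to saddle point. In electronic energy 2.9 kcal/mol, with zero-point energy 3.4 kcal/mol: this reaction's correction comes to +0.5 kcal/mol. 491 reactions of the class are counted: their median correction is +1.0 kcal/mol, and four of five run from +0.7 kcal/mol to +1.3 kcal/mol. Among these reactions a correction of +1.0 kcal/mol brought the electronic barrier to the one with zero-point energy, within a margin of 0.3 kcal/mol, in at least four cases in five. Here: 3.9 kcal/mol by the sum, 3.4 kcal/mol by the calculation: 0.5 kcal/mol apart, outside the margin.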